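Student: How high is the barrier for this rearrangement through the boat, and what does its transition state look like?

Tutor: Let us start with what a forecaster had in hand. It saw the two structures, `C/[CH:7]=[CH:9]/[CH2:6][CH2:2]/[CH:4]=[CH:8]/CO` going to `C[C@H:7]([CH:9]=[CH2:6])[C@@H:8](CO)[CH:4]=[CH2:2]`, the list of bonds that change, and the boat shape of the six reacting atoms. It saw no energy, no length and no bond order from the calculation.

The drawn structures already tell a good deal. C6-C2, the single bond in the middle of the chain, breaks. C7-C8 forms between the two outer alkene carbons. C9-C6 and C2-C4 each rise to a double bond, while C7-C9 and C4-C8 each drop to a single bond. C7 bears the methyl group and C8 bears the hydroxymethyl group. The reactant has two alkenes inside the chain, and the product has two vinyl groups.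

From there the forecaster reasoned toward a barrier. It reasoned that the two allyl parts lie eclipsed in a boat, and it thought that this should cost energy against a chair. The forecaster argued that joining two carbons that each bear a substituent should cost extra. It also expected the product with its vinyl groups to be the less stable side, which should push the barrier further up. For the geometry, the forecaster thought that this energy difference should shift the saddle point toward the product. The forming bond should then be the shorter of the two partial bonds and the breaking bond the longer. The forecaster judged that the two distances would still lie close to one another, so it expected a central transition state.

Now to the geometry that the calculation delivers. The optimised saddle point has C7-C8 at 2.29 Å at the transition state. On that distance, the forecast of 2.10 Å for C7-C8 was 0.19 Å too short. The bond in the middle of the chain starts from C6-C2 at 1.55 Å at the reactant end of the path, and the saddle point shows C6-C2 at 2.31 Å at the transition state. The forecast of 2.20 Å for C6-C2 was 0.11 Å too short, which counts as a hit.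

How far have the two bonds come? A word on definitions: bond orders are Wiberg bond orders in the IAO basis and charges are IAO charges, at B3LYP-D3(BJ)/def2-SVP. In the calculation, C7-C8 stands at 39% of its change in bond order at the transition state, and C6-C2 stands at 66% of its change in bond order. Over both bonds, the two forming and breaking bonds have made 53% of their change in bond order on average. As for where the saddle point lies along the path, the blind forecast that the transition state would be central holds: the transition state is central.

That leaves the energy. By convention, energies are given in electronic energy at ωB97M-V/def2-TZVP//B3LYP-D3(BJ)/def2-SVP in the gas phase, unless something else is named, and a barrier is counted from the reactant at its lowest located minimum. The two sides are separated by a reaction energy of 2.1 kcal/mol in electronic energy between the separate, relaxed molecules of the two sides at ωB97M-V/def2-TZVP//B3LYP-D3(BJ)/def2-SVP in the gas phase. The climb through the boat comes out as a barrier in electronic energy above the reactant at its lowest located minimum at ωB97M-V/def2-TZVP//B3LYP-D3(BJ)/def2-SVP in the gas phase that comes to 50.1 kcal/mol. Against this value, the blind forecast of 42.0 kcal/mol for the barrier in electronic energy above the reactant at its lowest located minimum at ωB97M-V/def2-TZVP//B3LYP-D3(BJ)/def2-SVP in the gas phase was 8.1 kcal/mol too low.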